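Question: for the fragmentation `C=[C:4](/[CH:9]=[CH:8]\C)[CH:6](N)[OH:5]>>N[CH:6]=[O:5].C=[C:4]=[CH:9][CH2:8]C`, how high is the barrier at each of three levels of theory, taken on a common set of optimised structures?

Answer. The bonds come first. C8-H5 forms. O5-H5 breaks, and C6-C4 breaks as well. Around these, C6-O5 rises to a double bond, C4-C9 rises to a double bond, and C9-C8 drops to a single bond. In the reactant `C=[C:4](/[CH:9]=[CH:8]\C)[CH:6](N)[OH:5]`, C6 carries the hydroxyl group, the amino group and the link to C4. C4 in turn bears a terminal methylene group and the propenyl arm that runs through C9 to C8. The hydrogen H5 leaves the oxygen O5 and arrives at the carbon C8, while the carbon skeleton parts at C6-C4. The result is two molecules: the amide `N[CH:6]=[O:5]`, which keeps C6 and O5, and the allene `C=[C:4]=[CH:9][CH2:8]C`, in which C4 is the central carbon of the cumulated pair of double bonds. At the saddle point the reacting atoms H5, O5, C6, C4, C9 and C8 form a ring of six atoms.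

What remains open is how high the saddle point lies, and by how much the value differs among the levels applied to it. For the energies a convention is needed: the level is B3LYP-D3(BJ)/def2-SVP in the gas phase and the energies are given in electronic energy, unless something else is named; a barrier is counted from the minimum at the reactant end of the path.

As for the height of the step, on the geometries optimised at B3LYP-D3(BJ)/def2-SVP, the saddle point's and those of the minima on both sides, the barrier in electronic energy above the minimum at the reactant end of the path in the gas phase comes to 40.6 kcal/mol at B3LYP-D3(BJ)/def2-SVP, 48.2 kcal/mol at M06-2X/def2-TZVP and 49.4 kcal/mol at ωB97M-V/def2-TZVP.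

What does the fragmentation cost or return between its two end points? At the geometry's own level the calculation yields a reaction energy in electronic energy between the minima at the two ends of the path at B3LYP-D3(BJ)/def2-SVP in the gas phase that comes to -0.4 kcal/mol. The next level in the series has a reaction energy in electronic energy between the minima at the two ends of the path at M06-2X/def2-TZVP//B3LYP-D3(BJ)/def2-SVP in the gas phase that comes to 3.6 kcal/mol. The remaining one comes with a reaction energy in electronic energy between the minima at the two ends of the path at ωB97M-V/def2-TZVP//B3LYP-D3(BJ)/def2-SVP in the gas phase that comes to 2.9 kcal/mol.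

Now the shifts of the barrier against the geometry's own level, in the same order. In electronic energy in the gas phase, the change from B3LYP-D3(BJ)/def2-SVP to M06-2X/def2-TZVP//B3LYP-D3(BJ)/def2-SVP raises the barrier, counted from the minimum at the reactant end of the path, by 7.6 kcal/mol. In electronic energy in the gas phase, the change from B3LYP-D3(BJ)/def2-SVP to ωB97M-V/def2-TZVP//B3LYP-D3(BJ)/def2-SVP raises the barrier, counted from the minimum at the reactant end of the path, by 8.8 kcal/mol.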